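The bonds that have to be made and broken stand in the reaction as drawn: `CC(=O)O[CH2:1][C:2]1([Se@@:3](C)=[O:9])CCC1>>CC(=O)O[CH:1]=[C:2]1CCC1.C[Se:3][OH:9]`. As drawn, from left to right, this step is a selenoxide syn elimination. H1-O9 forms, and H1-C1 and C2-Se3 break. The reactant, `CC(=O)O[CH2:1][C:2]1([Se@@:3](C)=[O:9])CCC1`, is built on a cyclobutane ring, and C2 is the ring atom that carries both substituents. One of these is Se3, which bears a methyl group and the oxygen O9, drawn doubly bonded to it; Se3 is a stereocentre as drawn. The other is the methylene carbon C1, which bears H1, a second hydrogen and the oxygen of an acetate ester. H1 and O9 therefore stand at the ends of a short chain: H1 on C1, C1 on C2, C2 on Se3, and Se3 on O9. C1-C2 rises to a double bond in the alkene `CC(=O)O[CH:1]=[C:2]1CCC1`, where C1 bears one hydrogen and the acetate oxygen, and C2 bears only ring carbons besides C1. The second product, `C[Se:3][OH:9]`, holds Se3 with its methyl group and a single bond to O9, which now bears the former H1. The two barriers are taken from the reactant at its lowest located minimum; one level serves throughout, B3LYP-D3(BJ)/def2-SVP in the gas phase, for geometries and harmonic frequencies too; in this class one molecule passes through the saddle point. A barrier with zero-point energy is the electronic barrier plus the change in the energy that vibrations retain at absolute zero. This step shows 23.3 kcal/mol as electronic barrier and 19.1 kcal/mol with zero-point energy, hence a correction of -4.2 kcal/mol. Over 158 counted steps of the class: a median correction of -3.6 kcal/mol, -3.9 kcal/mol to -3.1 kcal/mol for four in five; this step's correction lies under that range. An estimate for a further step of the class: its electronic barrier with 3.6 kcal/mol taken off, give or take 0.5 kcal/mol; at least four counted steps in five bear that out. Checked on this step itself: 19.7 kcal/mol from the rule, 19.1 kcal/mol from the calculation, a distance of 0.6 kcal/mol, outside the margin.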